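The trifluoromethyl member: `O=[C:7]1[O:10][C@H:5]2[CH:4]=[CH:2][C@:11]1(C(F)(F)F)[C:8](C1CC1)=[CH:1]2>>O=[C:7]=[O:10].FC(F)(F)[c:11]1[cH:2][cH:4][cH:5][cH:1][c:8]1C1CC1`. The fluoro member: `O=[C:7]1[O:10][C@H:5]2[CH:4]=[CH:2][C@:11]1(F)[C:8](C1CC1)=[CH:1]2>>O=[C:7]=[O:10].F[c:11]1[cH:2][cH:4][cH:5][cH:1][c:8]1C1CC1`. The pair shown is made of two reactions of a single class: from left to right as drawn, a retro-Diels-Alder loss of carbon dioxide from the bicyclic adduct of a 2-pyrone and an alkyne each time.

The single change between the two structures is the group on C11: a trifluoromethyl group in the trifluoromethyl member, a fluoro group in the fluoro member. On the left-hand side of each reaction stands one bicyclic molecule, in which the bridgehead carbons C11 and C5 are linked by three two-atom bridges: the lactone bridge of C7 and O10, the alkene bridge of C2 and C4, and the alkene bridge of C8 and C1, with a cyclopropyl group on C8. On the right-hand side stand two molecules: carbon dioxide, which holds C7, O10 and the carbonyl oxygen, and a benzene derivative whose ring is made of C11, C2, C4, C5, C1 and C8. In both members, C11-C7 and C5-O10 break. O10-C7 rises to a double bond. In the benzene ring, C11-C2, C11-C8, C4-C5 and C5-C1 gain double-bond character, and C2-C4 and C8-C1, drawn as double bonds on the left-hand side, become bonds of that ring. On the left-hand side the varied group sits on C11, an atom of the breaking bond C11-C7, and further off from C5-O10. On the right-hand side it sits on the ring atom C11, next to C8, which carries the cyclopropyl group.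

Two reaction energies within 1.0 kcal/mol of each other are too close to call; otherwise the more negative one is named as the lower; either member's reaction energy is a difference between the separate, relaxed molecules of the two sides: right-hand side less left-hand side; structures are not part of the comparison: reactants and products are those optimised at B3LYP-D3(BJ)/def2-SVP for both levels; gas phase and electronic energy are common to the four reaction energies. The reaction energies at B3LYP-D3(BJ)/def2-SVP are -48.0 kcal/mol (the trifluoromethyl member) and -49.6 kcal/mol (the fluoro member): the fluoro member is lower in reaction energy by 1.6 kcal/mol. Taken at B3LYP-D3(BJ)/def2-TZVP, the reaction energy is -54.4 kcal/mol in the trifluoromethyl member's case and -55.7 kcal/mol in the fluoro member's; the fluoro member's reaction energy is the lower of the two, by 1.3 kcal/mol. On paper, the fluoro member's reaction forwards and the trifluoromethyl member's backwards add up to an exchange, whose energy is the fluoro member's reaction energy less the trifluoromethyl member's. On going from B3LYP-D3(BJ)/def2-SVP to B3LYP-D3(BJ)/def2-TZVP the reaction energy of the trifluoromethyl member shifts by -6.4 kcal/mol, the one of the fluoro member by -6.1 kcal/mol; the difference between the two changes by 0.3 kcal/mol, from -1.6 kcal/mol to -1.3 kcal/mol. From 245 reactions of this class 326 pairs were formed and counted: a reaction energy shifts by 5.4 kcal/mol in the median, a difference by 0.3 kcal/mol (sizes only); eight in ten differences change by 0.5 kcal/mol at most; ranking is possible at B3LYP-D3(BJ)/def2-SVP for 247 pairs: at B3LYP-D3(BJ)/def2-TZVP the ranking comes out the same in 228, opposite in none, too close to call in 19; this pair was itself counted. In the case of one more pair from this class, estimate the difference at B3LYP-D3(BJ)/def2-TZVP by the one at B3LYP-D3(BJ)/def2-SVP; eight times out of ten the two lie within 0.5 kcal/mol; in 228 of the 247 ranked pairs the lower member stays the same; one reaction energy alone shifts by 5.4 kcal/mol in the median, at least double the 0.3 kcal/mol of a difference; the 0.5 kcal/mol reflects how the differences scatter, not how accurate either level is. For this pair the rule is off by 0.3 kcal/mol, a miss within the 0.5 kcal/mol that covers eight pairs in ten; at B3LYP-D3(BJ)/def2-SVP as at B3LYP-D3(BJ)/def2-TZVP, the lower reaction energy belongs to the fluoro member.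

How often such an estimate holds was counted on some computed cases of the class; for further cases it may hold less often.

On the same geometries the more reliable ωB97M-V/def2-TZVP gives reaction energies of -44.3 kcal/mol for the trifluoromethyl member and -46.5 kcal/mol for the fluoro member.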